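`O=[S:2]1(=O)[CH2:10][CH:4]=[CH:6][CH:7]=[C:5](c2ncco2)[CH2:8]1`

Let us begin with the ring on the board. The sulfur S2 carries two oxygens, and its two carbon neighbours, C10 and C8, are both methylene groups. C8 is joined to C5, which bears the oxazole ring, while C10 is joined to C4, which carries only hydrogen. Between them, C4 is double-bonded to C6 and C7 to C5. S2, C10, C4, C6, C7, C5 and C8 make a ring of seven atoms.

We write the step out in full: `O=[S:2]1(=O)[CH2:10][CH:4]=[CH:6][CH:7]=[C:5](c2ncco2)[CH2:8]1>>O=[S:2]=O.c1coc([C:5](/[CH:7]=[CH:6]\[CH:4]=[CH2:10])=[CH2:8])n1`

The step drawn here, read from left to right, is a cheletropic loss of sulfur dioxide from a 2,7-dihydrothiepine 1,1-dioxide to a hexa-1,3,5-triene whose middle double bond is cis along the chain.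

Two bonds break, C10-S2 and C8-S2. C10-C4, C6-C7 and C5-C8 each rise to a double bond, and C4-C6 and C7-C5 each drop to a single bond.

The saddle point and the minima on both sides of it are optimised at B3LYP-D3(BJ)/def2-SVP, and every other level we use is a single point on those geometries. How high does this saddle point stand above the reactant at the geometry's own level? What does each of the other levels do to that barrier? Here the level is B3LYP-D3(BJ)/def2-SVP in the gas phase, energies are told in electronic energy and a barrier is measured from the reactant at its lowest located minimum, save where something else is named.

Three other levels are on the board. We take the one that shares the basis set of the geometry's level, then its functional in the second basis set, then the other functional in that second basis set.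

For our saddle point, in electronic energy in the gas phase, the change from B3LYP-D3(BJ)/def2-SVP to ωB97X-D/def2-SVP//B3LYP-D3(BJ)/def2-SVP raises the barrier, counted from the reactant at its lowest located minimum, by 10.4 kcal/mol. Next, in electronic energy in the gas phase, the change from B3LYP-D3(BJ)/def2-SVP to ωB97X-D/def2-TZVP//B3LYP-D3(BJ)/def2-SVP raises the barrier, counted from the reactant at its lowest located minimum, by 15.9 kcal/mol. And for the third single point, in electronic energy in the gas phase, the change from B3LYP-D3(BJ)/def2-SVP to M06-2X/def2-TZVP//B3LYP-D3(BJ)/def2-SVP raises the barrier, counted from the reactant at its lowest located minimum, by 14.5 kcal/mol.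

Now the barriers themselves, in the same order. We start from a barrier that comes to 20.3 kcal/mol in electronic energy above the reactant at its lowest located minimum at B3LYP-D3(BJ)/def2-SVP in the gas phase. Next on the board stands a barrier that comes to 30.7 kcal/mol in electronic energy above the reactant at its lowest located minimum at ωB97X-D/def2-SVP//B3LYP-D3(BJ)/def2-SVP in the gas phase. Then we write down a barrier that comes to 36.2 kcal/mol in electronic energy above the reactant at its lowest located minimum at ωB97X-D/def2-TZVP//B3LYP-D3(BJ)/def2-SVP in the gas phase. The third single point carries a barrier that comes to 34.8 kcal/mol in electronic energy above the reactant at its lowest located minimum at M06-2X/def2-TZVP//B3LYP-D3(BJ)/def2-SVP in the gas phase.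

What about the two ends of the step, the ring on one side and sulfur dioxide with the triene on the other? We start again from the geometry's own level, with a reaction energy of 16.6 kcal/mol in electronic energy between the separate, relaxed molecules of the two sides at B3LYP-D3(BJ)/def2-SVP in the gas phase. Next we have a reaction energy of 19.4 kcal/mol in electronic energy between the separate, relaxed molecules of the two sides at ωB97X-D/def2-SVP//B3LYP-D3(BJ)/def2-SVP in the gas phase. Then comes a reaction energy of 22.7 kcal/mol in electronic energy between the separate, relaxed molecules of the two sides at ωB97X-D/def2-TZVP//B3LYP-D3(BJ)/def2-SVP in the gas phase. The third single point carries a reaction energy of 23.2 kcal/mol in electronic energy between the separate, relaxed molecules of the two sides at M06-2X/def2-TZVP//B3LYP-D3(BJ)/def2-SVP in the gas phase.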